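What did the forecaster have? It had the structures, the bonds that change, the level and the medium. It had no number from the calculation. I start from the same place. Here is the step as drawn: `CN/[CH:5]=[CH:7]/[C:3](C)(N)[NH:1]C>>CN[CH:5](/[CH:7]=[C:3](\C)N)[NH:1]C`

I read the left side. C3 carries a methyl group, an amino group and N1, and N1 bears a methyl group of its own. C3 is joined to C7, and C7 is double-bonded to C5. C5 carries a second methylamino group. Now the right side. N1 is bonded to C5, so C5 carries two methylamino groups. C7 is double-bonded to C3, and C3 keeps its methyl and amino groups. So N1 moves from one end of a three-carbon chain to the other. C3-N1 breaks. N1-C5 forms. C7-C5 drops to a single bond, and C3-C7 rises to a double bond. At the transition state the reacting atoms form a ring of four atoms: N1, C3, C7 and C5.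

The forecaster reasoned that a migration across such a ring would be orbitally unfavourable. It expected the amino group on C3 to help. It reasoned that positive character at C3 would spread onto that nitrogen as C3-N1 stretches. The forecaster weighed those two effects and expected a barrier below that of an unsubstituted shift. The forecaster reasoned that reactant and product have the same kinds of groups on their terminal carbons. It concluded that the system would be nearly degenerate. It expected the transition state near the midpoint, with N1 roughly equidistant from C3 and C5. Both bridging bonds should be stretched past a normal carbon-nitrogen single bond.

Now I turn to the calculation. For every energy from here on I keep one convention: unless something else is named, an energy here is an electronic energy at ωB97M-V/def2-TZVP on geometries from B3LYP-D3(BJ)/def2-SVP in the gas phase, and a barrier is counted from the minimum at the reactant end of the path.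

How high is the climb? On the geometries optimised at B3LYP-D3(BJ)/def2-SVP, the saddle point's and those of the minima on both sides, the barrier in electronic energy above the minimum at the reactant end of the path in the gas phase comes to 52.7 kcal/mol at B3LYP-D3(BJ)/def2-SVP, 60.4 kcal/mol at M06-2X/def2-TZVP and 59.0 kcal/mol at ωB97M-V/def2-TZVP. The blind forecast of 32.0 kcal/mol for the barrier in electronic energy above the minimum at the reactant end of the path at ωB97M-V/def2-TZVP//B3LYP-D3(BJ)/def2-SVP in the gas phase was 27.0 kcal/mol too low.

Is this a true saddle point? The optimised structure has a single imaginary frequency of 156i cm-1. And the two ends of the path? Next comes a reaction energy of 3.4 kcal/mol in electronic energy between the minima at the two ends of the path at ωB97M-V/def2-TZVP//B3LYP-D3(BJ)/def2-SVP in the gas phase. At this level and between these minima, the step is more uphill than the forecast of a nearly degenerate system suggested.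

I take the breaking bond now. The reactant has C3-N1 at 1.47 Å at the reactant end of the path. The saddle point has C3-N1 at 2.47 Å at the transition state. The forecast of 2.05 Å for C3-N1 was 0.42 Å too short.

Now the forming bond. The product has N1-C5 at 1.47 Å at the product end of the path. The saddle point has N1-C5 at 2.42 Å at the transition state. The forecast of 2.05 Å for N1-C5 was 0.37 Å too short. I put the two side by side: C3-N1 at the transition state, 2.47 Å, is longer than N1-C5, 2.42 Å.

Lengths alone stop here, and I need a measure of bonding. One definition comes in: the charges are IAO charges and the bond orders are of Wiberg's kind, in the IAO basis, at B3LYP-D3(BJ)/def2-SVP. The saddle point shows a bond order of 0.28 for N1-C5 at the transition state and a bond order of 0.26 for C3-N1. Along the carbon chain it shows a bond order of 1.39 for C7-C5 and a bond order of 1.36 for C3-C7.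

What do the atoms carry? For the migrating nitrogen I read -0.41 e on N1 at the reactant end of the path against -0.66 e on N1 at the transition state. For the carbon it departs from, I read 0.24 e on C3 at the reactant end of the path against 0.23 e on C3 at the transition state. For the carbon it arrives at, I read -0.03 e on C5 at the reactant end of the path against 0.06 e on C5 at the transition state.

How far has each bond come? N1-C5 has made 28% of its change in bond order. In the same structure, C3-N1 has made 74% of its change in bond order. I commit to the sequence next: along the path C3-N1 changes before N1-C5. As for the profile of that change, along the path the bonds change in one stage. The motion at the saddle point divides up too: of the stretching of the two forming and breaking bonds in the imaginary mode, C3-N1 makes up 54%. One figure remains for the balance of the two, a synchronicity of 0.55 at the transition state. On average the two forming and breaking bonds stand at 51% of their change in bond order at the transition state. The blind forecast that the transition state would be central holds: the saddle point is central.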